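Start with the reacting atoms in `COC(=O)[C:1](C#N)=[N+:5]=[N-:3].COC[N:7]=[CH2:6]>>COC[N:7]1[N:3]=[N:5][C@@:1](C#N)(C(=O)OC)[CH2:6]1`. C1 carries an ester group and a cyano group, and it is also bonded to N5, which is bonded in turn to the end nitrogen N3. On the other molecule, N7 carries a methoxymethyl group and C6 is a plain methylene end. As drawn, from left to right, this step is a 1,3-dipolar cycloaddition of a diazo compound to an imine. Partner A is `COC(=O)[C:1](C#N)=[N+:5]=[N-:3]`, which bears C1, N3 and N5, and partner B is `[CH2:6]=[N:7]COC`, which bears C6 and N7.

Two bonds form, C1-C6 and N3-N7, so a five-membered ring closes. C1-N5 drops to a single bond and C6-N7 drops to a single bond. N5-N3 is drawn double on both sides. With an ester group and a cyano group both on C1, what does that carbon do on its way into the ring? Do the two new bonds come in one go or one by one?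

The path runs in one stage. How long are the new bonds at the saddle point? The optimised structure has 2.03 Å for C1-C6 and 2.05 Å for N3-N7 at the transition state. For comparison, the ring has a C1-C6 distance of 1.54 Å at the product end of the path and an N3-N7 distance of 1.35 Å.

How far along is each bond? By bond order is meant the Wiberg bond order in the IAO basis, by charge the IAO charge, at B3LYP-D3(BJ)/def2-SVP. The calculation finds a C1-C6 bond order of 0.46 at the transition state and an N3-N7 bond order of 0.40. The bonds already present show a C1-N5 bond order of 1.06, a C6-N7 bond order of 1.47 and an N5-N3 bond order of 2.32. C1-C6 stands at 47% of its change in bond order, and N3-N7 stands at 34% of its change in bond order. The two forming bonds have made 41% of their change in bond order on average, and the saddle point is central.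

Now the cost of getting there. Energies are given in electronic energy at ωB97M-V/def2-TZVP//B3LYP-D3(BJ)/def2-SVP in the gas phase and a barrier is counted from the complex of the two partners, unless something else is named. How high is the climb? The calculation arrives at a barrier that comes to 29.3 kcal/mol in electronic energy above the complex of the two partners at ωB97M-V/def2-TZVP//B3LYP-D3(BJ)/def2-SVP in the gas phase.

Which partner gives electrons? The gap from the HOMO of partner B to the LUMO of partner A at B3LYP-D3(BJ)/def2-SVP, 3.9 eV, is smaller than the gap from the HOMO of partner A to the LUMO of partner B at B3LYP-D3(BJ)/def2-SVP, 7.1 eV. The partners carry a net charge of 0.01 e on partner A at the transition state and a net charge of -0.01 e on partner B at the transition state.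

What does it take to bend each molecule into shape, and what comes back once they interact? The 33.3 kcal/mol of electronic energy to distort partner A, the 10.3 kcal/mol of electronic energy to distort partner B and the electronic interaction energy of -25.3 kcal/mol between them add up to the barrier of 18.3 kcal/mol in electronic energy above the separated molecules at B3LYP-D3(BJ)/def2-SVP in the gas phase.

Where does the step end? The ring stands at a -16.1 kcal/mol reaction energy in electronic energy between the minima at the two ends of the path at ωB97M-V/def2-TZVP//B3LYP-D3(BJ)/def2-SVP in the gas phase.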